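`CC(C)(C)O[C:9]#[C:3][CH2:2][O:1][CH:7]=[CH2:5]`

A tert-butoxy group sits through its oxygen on C9, one end of the carbon-carbon triple bond C3-C9. The other end, C3, carries the methylene carbon C2, C2 is bonded to O1, and O1 bears a vinyl group made of C7 and C5. The reaction as drawn is `CC(C)(C)O[C:9]#[C:3][CH2:2][O:1][CH:7]=[CH2:5]>>CC(C)(C)O[C:9]([CH2:5][CH:7]=[O:1])=[C:3]=[CH2:2]`. The step drawn here, read from left to right, is a propargyl Claisen-type [3,3]-sigmatropic rearrangement to an allene.

Which atoms take part? Six stand in a row: C9, C3, C2, O1, C7 and C5. The two ends of this chain are C9, which bears the tert-butoxy group, and C5, a methylene end with two hydrogens. C2 also carries two hydrogens, and C7 carries one. At the saddle point the six reacting atoms form a ring.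

Which single bonds are made and lost? One bond forms and one breaks. C5-C9 forms and joins the two ends of the chain. O1-C2 breaks, and this parts the oxygen from the methylene carbon that held it in the reactant.

What does each reacting atom bear in the product, `[CH2:2]=[C:3]=[C:9]([CH2:5][CH:7]=[O:1])OC(C)(C)C`? C7-O1 rises to a double bond and C5-C7 drops to a single bond, so C7 is now an aldehyde carbon with its one hydrogen, and C5 is a methylene link between C7 and C9. C3-C9 goes from triple to double and C2-C3 rises to a double bond, so C3 stands between two double bonds, with C2 as the terminal methylene. C9 still bears the tert-butoxy group.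

Both barriers are electronic energies in the gas phase, counted from the reactant at its lowest located minimum, on geometries from B3LYP-D3(BJ)/def2-SVP.

This step's barrier reads 29.2 kcal/mol at B3LYP/def2-SVP and 26.1 kcal/mol at B3LYP-D3(BJ)/def2-SVP, a move by -3.1 kcal/mol.

That move has a median of -2.3 kcal/mol in its class (112 steps computed alike) and runs from -3.9 kcal/mol to -1.1 kcal/mol in eight of ten: this step lies inside that span.

Add the class's median to a barrier at B3LYP/def2-SVP: in eight of ten or more of these steps the sum lay within 1.6 kcal/mol of the barrier at B3LYP-D3(BJ)/def2-SVP; on a next step of the class allow for as much.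

On this step itself 29.2 kcal/mol with the median added gives 26.9 kcal/mol, 0.8 kcal/mol from the 26.1 kcal/mol at B3LYP-D3(BJ)/def2-SVP: within that allowance.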